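`COC(=O)[CH:4]=[N+:9]=[N-:2].CCS(=O)(=O)[C:7]#[N:1]>>CCS(=O)(=O)[C:7]1=[N:1][N:2]=[N:9][C@@H:4]1C(=O)OC`

`[CH2:4]=[N+:9]=[N-:2].CCS(=O)(=O)[C:7]#[N:1]>>CCS(=O)(=O)[C:7]1=[N:1][N:2]=[N:9][CH2:4]1`

One class holds both reactions shown: taken from left to right as drawn, either one is a 1,3-dipolar cycloaddition of a diazo compound to a cyano group.

The single change between the two: C4 carries a methoxycarbonyl group in the methoxycarbonyl member, and a hydrogen in that position in the hydrogen member.

Left-hand side, for each member: two separate molecules. One is a diazo compound with the chain C4, N9, N2, a formal plus charge on N9 and a formal minus charge on N2. The other is a nitrile with an ethylsulfonyl group on C7 and the cyano group C7-N1. Right-hand side, for each member: one neutral molecule, with a five-membered ring running C7, N1, N2, N9, C4 and closing back to C7.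

Bond changes are the same for both members. Two bonds are new on the right-hand side: C4-C7 and N2-N1. C4-N9 drops to a single bond. C7-N1 is drawn triple on the left and double on the right. No bond between these atoms is gone entirely, and the two formal charges are gone.

The changed group sits directly on C4, an atom whose bonds change, on both sides. On the left, C4 holds it beside the double bond to N9. On the right, C4 is a ring atom, and the group stands on it beside the bonds to N9 and C7.

For both members the reaction energy is taken between the separate, relaxed molecules of the two sides, right-hand side less left-hand side; the four reaction energies are electronic energies, computed at B3LYP-D3(BJ)/def2-SVP; the structures of reactants and products were optimised once, in the gas phase, and both media use them; reaction energies are ranked with their signs, the more negative being the lower, and not ranked at 1.0 kcal/mol or less apart.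

Taken in the gas phase, the reaction energy is -14.0 kcal/mol in the methoxycarbonyl member's case and -22.9 kcal/mol in the hydrogen member's; the hydrogen member's reaction energy is the lower of the two, by 8.9 kcal/mol.

In a conductor-like polarizable continuum model of acetonitrile the reaction energy of the methoxycarbonyl member is -12.5 kcal/mol and that of the hydrogen member -23.6 kcal/mol; the two differ by 11.1 kcal/mol, with the hydrogen member the lower.

On paper, the hydrogen member's reaction forwards and the methoxycarbonyl member's backwards add up to an exchange, whose energy is the hydrogen member's reaction energy less the methoxycarbonyl member's.

As the medium changes, the methoxycarbonyl member's reaction energy shifts by +1.5 kcal/mol, the hydrogen member's by -0.7 kcal/mol; the difference reads -8.9 kcal/mol in the gas phase and -11.1 kcal/mol in the conductor-like model of acetonitrile and so changes by 2.2 kcal/mol.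

For 50 counted pairs from 40 reactions of the class, a reaction energy shifts by 1.5 kcal/mol in the median, a difference by 1.0 kcal/mol (sizes only); eight in ten differences change by 2.4 kcal/mol at most; for the 41 pairs that can be ranked in the gas phase, the ranking in the conductor-like model of acetonitrile is the same in 29, reversed in 1 and too close to call in 11; the pairs counted for the class include this pair.

For a pair of the class that was not counted, take the difference in the conductor-like model of acetonitrile to be its value in the gas phase: within 2.4 kcal/mol of that value eight times out of ten; the lower member stays the lower in 29 of 41 pairs that can be ranked; one reaction energy alone shifts by 1.5 kcal/mol in the median, more than the 1.0 kcal/mol of a difference but short of double; the 2.4 kcal/mol reflects how the differences scatter, not how accurate the continuum model is.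

This pair's own difference changes by 2.2 kcal/mol between the two settings, within the rule's 2.4 kcal/mol; and the hydrogen member keeps the lower reaction energy from the gas phase to the conductor-like model of acetonitrile.

How often such an estimate holds was counted on some computed cases of the class; for further cases it may hold less often.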